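`CC(C)(C)/[C:3]([CH3:1])=[CH:9]/[CH:5]=[O:8]`

Start with the drawing, the way I would at the hood. The alkene carbon C3 carries a tert-butyl group and a methyl group, C1. Its partner C9 carries one hydrogen and the aldehyde carbon C5, and C5 is double-bonded to the oxygen O8. The hydrogen that moves is H1, one of the three on that methyl group. Between its old home on C1 and its new home on O8 stand C3, C9 and C5.

The step as drawn is `CC(C)(C)/[C:3]([CH3:1])=[CH:9]/[CH:5]=[O:8]>>CC(C)(C)[C:3](=[CH2:1])/[CH:9]=[CH:5]\[OH:8]`.

As drawn, from left to right, this step is a [1,5] sigmatropic shift of hydrogen from a methyl group, cis to the carbonyl group, to the oxygen of an enone or enal, giving a dienol.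

Reactant and product are isomers, with nothing added and nothing lost. H1-C1 breaks and H1-O8 forms. In the drawn product C1-C3 rises to a double bond, and so does C9-C5, while C3-C9 drops to a single bond, and so does C5-O8. The tert-butyl group stays on C3, and C1 ends up as a methylene end.

That gives me a few plain questions. How high is the saddle point for carrying H1 across? Does that figure stay put when only the method for the energy changes? What does a solvent do to it? And where does the step end, measured from where it began?

One saddle point can be quoted as several numbers, so the convention has to come first. The level is ωB97M-V/def2-TZVP//B3LYP-D3(BJ)/def2-SVP in the gas phase and the energies are given in electronic energy, unless something else is named; a barrier is counted from the reactant at its lowest located minimum.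

The transfer of the hydrogen from C1 to O8 faces a 29.8 kcal/mol barrier above the reactant at its lowest located minimum, in electronic energy at ωB97M-V/def2-TZVP//B3LYP-D3(BJ)/def2-SVP in the gas phase.

Now keep the structures exactly as they are and change only the method used for the energy. With the saddle point and the minima on both sides kept as optimised at B3LYP-D3(BJ)/def2-SVP, the barrier in electronic energy above the reactant at its lowest located minimum in the gas phase comes to 27.3 kcal/mol at B3LYP-D3(BJ)/def2-SVP, 31.0 kcal/mol at B3LYP/6-31G(d), 30.2 kcal/mol at ωB97X-D/6-311+G(d,p) and 29.8 kcal/mol at ωB97M-V/def2-TZVP.

A chemist comparing methods also wants the shift away from the method that built the geometries. From B3LYP-D3(BJ)/def2-SVP to B3LYP/6-31G(d)//B3LYP-D3(BJ)/def2-SVP the barrier, counted from the reactant at its lowest located minimum, rises by 3.7 kcal/mol; both barriers are in electronic energy in the gas phase. Likewise, from B3LYP-D3(BJ)/def2-SVP to ωB97X-D/6-311+G(d,p)//B3LYP-D3(BJ)/def2-SVP the barrier, counted from the reactant at its lowest located minimum, rises by 2.9 kcal/mol; both barriers are in electronic energy in the gas phase.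

Two solvents come next, each treated with two continuum models. The barrier, counted from the reactant at its lowest located minimum, rises by 1.1 kcal/mol on the way from the gas phase into a conductor-like polarizable continuum model of acetonitrile, at B3LYP-D3(BJ)/def2-SVP, in electronic energy. With the other model of that solvent, the barrier, counted from the reactant at its lowest located minimum, moves by 0.9 kcal/mol, which counts as about the same, on the way from the gas phase into the SMD (solvation model based on density) continuum model of acetonitrile, at B3LYP-D3(BJ)/def2-SVP, in electronic energy. Turning to the second solvent, the barrier, counted from the reactant at its lowest located minimum, moves by 0.6 kcal/mol, which counts as about the same, on the way from the gas phase into a conductor-like polarizable continuum model of toluene, at B3LYP-D3(BJ)/def2-SVP, in electronic energy. In its other model, the barrier, counted from the reactant at its lowest located minimum, moves by 0.5 kcal/mol, which counts as about the same, on the way from the gas phase into the SMD (solvation model based on density) continuum model of toluene, at B3LYP-D3(BJ)/def2-SVP, in electronic energy.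

That leaves the far end of the path, the dienol `C=C(/C=C\O)C(C)(C)C`.

The step shows an 8.6 kcal/mol reaction energy between the minima at the two ends of the path, in electronic energy at ωB97M-V/def2-TZVP//B3LYP-D3(BJ)/def2-SVP in the gas phase.

The calculation gives a 10.2 kcal/mol reaction energy between the minima at the two ends of the path, in electronic energy at B3LYP-D3(BJ)/def2-SVP in the gas phase.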